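Which bonds have to be made and which broken between the labelled atoms of `N#CC[N:8]=[N+:6]=[N-:5].CC(=O)N(C)[CH:4]=[CH2:1]>>CC(=O)N(C)[C@@H:4]1[N:8](CC#N)[N:6]=[N:5][CH2:1]1`?

The step drawn here, read from left to right, is a 1,3-dipolar cycloaddition of an azide to an alkene.

Two bonds form, N8-C4 and N5-C1. No bond breaks outright. N8-N6 drops to a single bond, and C4-C1 drops to a single bond. N6-N5 is drawn as a double bond in the azide and as a double bond in the product.

What carries the azide group? In `N#CC[N:8]=[N+:6]=[N-:5]` the three nitrogens N8, N6 and N5 stand in a chain, with a formal positive charge on the central N6 and a formal negative charge on the terminal N5. N8 bears a methylene group, and that methylene bears a cyano group. The cyano group stands outside the labelled atoms.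

What carries the double bond? In `[CH2:1]=[CH:4]N(C)C(C)=O` the two alkene carbons are C4 and C1. C1 is a terminal methylene with two hydrogens. C4 bears one hydrogen and an amide nitrogen, and that nitrogen carries a methyl group and an acetyl group.

Which end meets which? N8, the azide end with the side chain, meets C4, the alkene carbon with the amide nitrogen. N5, the bare azide end, meets the methylene carbon C1. At the saddle point the reacting atoms form a ring of five atoms.

What is new in the product `CC(=O)N(C)[C@H:4]1[CH2:1][N:5]=[N:6][N:8]1CC#N`? It holds a five-membered ring of three nitrogens and two carbons. N8 now has three single bonds, to N6, to C4 and to the methylene of its side chain, and the formal charges are gone. C4 is now a stereocentre.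

Geometries from B3LYP-D3(BJ)/def2-SVP; on them electronic energies in the gas phase, barriers from the separated molecules. The barrier of this step: 16.5 kcal/mol at B3LYP/def2-SVP; 6.5 kcal/mol at B3LYP-D3(BJ)/def2-SVP; the move, -10.0 kcal/mol. The class's own record, 443 steps computed alike: a median move of -7.8 kcal/mol, eight of ten from -9.4 kcal/mol to -6.3 kcal/mol: this step lies under the lower end of that span. A next step of this class computed alike: its barrier at B3LYP/def2-SVP plus the class's median, give or take 1.6 kcal/mol, is what to expect at B3LYP-D3(BJ)/def2-SVP: it held in eight of ten or more of these steps. For this step the sum did not come within the allowance: 8.7 kcal/mol, 2.2 kcal/mol from its barrier at B3LYP-D3(BJ)/def2-SVP.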